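`Cl/[CH:1]=[CH:9]\[CH:5]=[CH2:3].O=C[CH:2]=[CH2:4]`

Two bonds have to be made: C3-C2 forms and C1-C4 forms. No bond is broken outright. Within the diene `Cl/[CH:1]=[CH:9]\[CH:5]=[CH2:3]`, C3-C5 drops to a single bond, C9-C1 drops to a single bond, and C5-C9 rises to a double bond. Within the partner `O=C[CH:2]=[CH2:4]`, C2-C4 drops to a single bond. The chlorine stands on C1 and the aldehyde group on C2. The drawn product `O=C[C@@H]1CC=C[C@@H](Cl)C1` carries both groups on a ring of six carbon atoms.

What does the saddle point look like? The reacting atoms form a ring of six atoms there; the diene is s-cis and the approach is endo. The geometries of the saddle point and of the minima on both sides were optimised at B3LYP-D3(BJ)/def2-SVP in the gas phase. Each other level named below is a single point on those geometries.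

How high is the barrier, and how much of that answer belongs to the level chosen? Before any energy can be quoted, its convention has to be fixed: unless something else is named, an energy here is an electronic energy at B3LYP-D3(BJ)/def2-SVP in the gas phase, and a barrier is counted from the separated molecules.

What does a change of level do to this barrier? Start with the level that shares a name with the geometry's own: in electronic energy in the gas phase, the change from B3LYP-D3(BJ)/def2-SVP to B3LYP/6-31G(d)//B3LYP-D3(BJ)/def2-SVP raises the barrier, counted from the separated molecules, by 10.3 kcal/mol. Next, with that same basis set, in electronic energy in the gas phase, the change from B3LYP-D3(BJ)/def2-SVP to M06-2X/6-31G(d)//B3LYP-D3(BJ)/def2-SVP raises the barrier, counted from the separated molecules, by 3.3 kcal/mol. Back on the basis set of the geometry, in electronic energy in the gas phase, the change from B3LYP-D3(BJ)/def2-SVP to PBE0-D3(BJ)/def2-SVP//B3LYP-D3(BJ)/def2-SVP lowers the barrier, counted from the separated molecules, by 1.5 kcal/mol. Two levels remain, and they share a basis set of their own. For one of them, in electronic energy in the gas phase, the change from B3LYP-D3(BJ)/def2-SVP to ωB97M-V/def2-TZVP//B3LYP-D3(BJ)/def2-SVP raises the barrier, counted from the separated molecules, by 7.5 kcal/mol. For its neighbour, in electronic energy in the gas phase, the change from B3LYP-D3(BJ)/def2-SVP to ωB97X-D/def2-TZVP//B3LYP-D3(BJ)/def2-SVP raises the barrier, counted from the separated molecules, by 8.9 kcal/mol.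

A sceptic wants the barriers themselves beside the shifts. Which number goes with which name? For this one saddle point, the barrier in electronic energy above the separated molecules in the gas phase, always with the saddle point and the minima on both sides as optimised at B3LYP-D3(BJ)/def2-SVP, comes to 14.8 kcal/mol at B3LYP-D3(BJ)/def2-SVP, 25.2 kcal/mol at B3LYP/6-31G(d), 18.1 kcal/mol at M06-2X/6-31G(d), 13.3 kcal/mol at PBE0-D3(BJ)/def2-SVP, 22.3 kcal/mol at ωB97M-V/def2-TZVP and 23.7 kcal/mol at ωB97X-D/def2-TZVP.

And what of the energy of the whole reaction? The geometry's own level yields a reaction energy in electronic energy between the separate, relaxed molecules of the two sides at B3LYP-D3(BJ)/def2-SVP in the gas phase that comes to -45.8 kcal/mol. The single points then bring a reaction energy in electronic energy between the separate, relaxed molecules of the two sides at B3LYP/6-31G(d)//B3LYP-D3(BJ)/def2-SVP in the gas phase that comes to -38.3 kcal/mol. After it stands a reaction energy in electronic energy between the separate, relaxed molecules of the two sides at M06-2X/6-31G(d)//B3LYP-D3(BJ)/def2-SVP in the gas phase that comes to -51.6 kcal/mol. Then there is a reaction energy in electronic energy between the separate, relaxed molecules of the two sides at PBE0-D3(BJ)/def2-SVP//B3LYP-D3(BJ)/def2-SVP in the gas phase that comes to -55.7 kcal/mol. The calculation finds a reaction energy in electronic energy between the separate, relaxed molecules of the two sides at ωB97M-V/def2-TZVP//B3LYP-D3(BJ)/def2-SVP in the gas phase that comes to -46.8 kcal/mol. The remaining level has a reaction energy in electronic energy between the separate, relaxed molecules of the two sides at ωB97X-D/def2-TZVP//B3LYP-D3(BJ)/def2-SVP in the gas phase that comes to -45.8 kcal/mol.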